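Groups on the drawn reactant, `C[C:2]1=[C:1](F)[N:6](C)[C:8](=[O:4])[C:9]1=O`, as I read them: C1 carries fluorine, N6 carries a methyl group, C2 carries the other methyl group, and C8 and C9 are both carbonyl carbons, with O4 on C8 and an unlabelled oxygen on C9. The whole step as drawn: `C[C:2]1=[C:1](F)[N:6](C)[C:8](=[O:4])[C:9]1=O>>C[C:2](/[C:1](F)=[N:6]/C)=[C:9]=O.[C-:8]#[O+:4]`. The step drawn here, read from left to right, is a loss of carbon monoxide from a pyrrole-2,3-dione to an imidoylketene.

The reactant is one five-membered ring, walked as C1, C2, C9, C8, N6 and back to C1. C2-C1 is its carbon-carbon double bond, so the fluorine and one methyl group are on the two ends of that double bond. N6 links C1 to C8, so the nitrogen joins the fluorine-bearing carbon to a carbonyl carbon. C8 and C9 are bonded to each other, so the two carbonyl groups are neighbours in the ring.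

Across the arrow, two bonds break, N6-C8 and C8-C9, and these are the two ring bonds at C8. No bond forms between atoms that were unbonded in the reactant; every other change is a change of order. C8 departs with O4 as carbon monoxide: C8-O4 rises to a triple bond, drawn with a formal negative charge on C8 and a formal positive charge on O4. The ring is open in the other product. There, N6-C1 rises to a double bond, C2-C1 drops to a single bond and C9-C2 rises to a double bond. C1 now bears fluorine, C2 and a double bond to the methyl-bearing N6, while C9 has two double bonds, one to C2 and one to its oxygen.

B3LYP-D3(BJ)/def2-SVP, gas phase, for energies, geometries and harmonic frequencies alike; in this class one molecule passes through the saddle point, and both barriers count from the reactant at its lowest located minimum. The energy that vibrations keep at absolute zero, the zero-point energy, differs between starting point and saddle point: that difference is added. 40.6 kcal/mol in electronic energy, 37.4 kcal/mol with zero-point energy: a correction of -3.2 kcal/mol. 176 reactions counted for the class: a median correction of -3.5 kcal/mol, four in five between -3.7 kcal/mol and -3.2 kcal/mol. What to try on a further reaction of the class: take off 3.5 kcal/mol, allow a margin of 0.3 kcal/mol; at least four cases in five stayed inside that. For this reaction the median correction gives 37.1 kcal/mol, the computed barrier 37.4 kcal/mol: a gap of 0.3 kcal/mol, inside the margin.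

How often such an estimate holds was counted on some computed cases of the class; for further cases it may hold less often.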